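Which bonds change in `C/[C:5](=[CH:7]/[C:2](c1cccc(C#N)c1)=[O:6])[O:3][SiH3:4]>>C[C:5](/[CH:7]=[C:2](/c1cccc(C#N)c1)[O:6][SiH3:4])=[O:3]`, and what barrier belongs to the step? As drawn, from left to right, this step is a 1,5-shift of a silyl group between the two oxygens of a silyl enol ether of a 1,3-dicarbonyl compound. The bond to be made is O6-Si4, and the bond to be broken is O3-Si4. Si4 carries three hydrogens, and it keeps all three on both sides of the arrow. In the reactant, Si4 is attached to O3, and O3 is attached to C5. C5 also bears a methyl group and is joined by a double bond to C7, which bears one hydrogen. C7 is joined by a single bond to C2, the carbonyl carbon, whose double bond goes to O6. C2 also bears a six-membered aryl ring with a cyano group at the meta position. O3 and C2 stand on the same side of the double bond between C5 and C7. The five atoms O3, C5, C7, C2 and O6 form an open chain with an oxygen at each end, and Si4 passes from one of these oxygens to the other. The aryl ring, its cyano group and the methyl group stand outside the list of changing bonds. With Si4 on O6, that oxygen has two single bonds, so O6-C2 drops to a single bond. C2-C7 rises to a double bond, C7-C5 drops to a single bond, and C5-O3 rises to a double bond. New in the product are a methyl ketone at C5, with O3 as its carbonyl oxygen, and the silyl enol ether at O6, with O6 and C5 on the same side of the new double bond between C2 and C7. Reactant and product are neutral isomers. Counted from the reactant at its lowest located minimum; in this class one molecule passes through the saddle point; all at B3LYP-D3(BJ)/def2-SVP, geometries and harmonic frequencies too, as an ideal gas at 298.15 K and 1 atm. Added here are the changes in zero-point energy and thermal enthalpy and the entropy term, which is minus the temperature times the change in entropy. This reaction's barrier: 4.9 kcal/mol in electronic energy, 5.8 kcal/mol in free energy; the correction is +0.9 kcal/mol. The entropy term alone comes to +1.6 kcal/mol: a single molecule keeps its translation and nearly all its rotation on the way to the saddle point. In the 106 reactions counted for this class the median correction is +1.2 kcal/mol, four in five from +0.4 kcal/mol to +2.2 kcal/mol; here it lies inside that range. What to try on a further reaction of the class: add 1.2 kcal/mol, allow a margin of 1.0 kcal/mol; at least four cases in five stayed inside that. 4.9 kcal/mol plus 1.2 kcal/mol makes 6.1 kcal/mol; computed: 5.8 kcal/mol; the gap, 0.3 kcal/mol, lies inside the margin.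

How often such an estimate holds was counted on some computed cases of the class; for further cases it may hold less often.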